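`Br[C:9]([CH:3]=[CH2:1])=[CH2:7].Fc1cccc([CH:4]=[O:2])c1`

Bromine sits on C9, an inner carbon of the diene: C9 is double-bonded to the methylene end C7 and singly bonded to C3, which is double-bonded to the methylene end C1. The aldehyde carbon C4 is double-bonded to O2 and carries an aryl ring with fluorine in the meta position. The reaction as drawn is `Br[C:9]([CH:3]=[CH2:1])=[CH2:7].Fc1cccc([CH:4]=[O:2])c1>>Fc1cccc([C@@H:4]2[CH2:1][CH:3]=[C:9](Br)[CH2:7][O:2]2)c1`.

C1-C4 and C7-O2 are the two new bonds, and a six-membered ring closes. C3-C9 rises to a double bond, while C1-C3, C9-C7 and C4-O2 each drop to a single bond. The transition state is exo, and its reacting atoms form a ring of six.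

The step drawn here, read from left to right, is a hetero-Diels-Alder reaction of a diene with a heterodienophile.

The forecaster reasoned that the carbonyl pi bond was strong and poorly matched in energy to the diene. The climb should then exceed that of all-carbon analogues. The forecaster reasoned that turning pi bonds into sigma bonds would release energy. A carbon-oxygen bond made at the expense of a strong carbonyl pi bond should yield less net gain than a carbon-carbon pair would. The bromine on the new alkene carbon was thought to add little stabilization.

For what comes next, unless something else is named, an energy here is an electronic energy at ωB97M-V/def2-TZVP on geometries from B3LYP-D3(BJ)/def2-SVP in the gas phase and a barrier is counted from the separated molecules. For this saddle point the calculation arrives at a barrier that comes to 27.8 kcal/mol above the separated molecules, in electronic energy at ωB97M-V/def2-TZVP//B3LYP-D3(BJ)/def2-SVP in the gas phase. The blind forecast of 30.0 kcal/mol for the barrier in electronic energy above the separated molecules at ωB97M-V/def2-TZVP//B3LYP-D3(BJ)/def2-SVP in the gas phase turned out 2.2 kcal/mol too high.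

The two partners also form a complex at the reactant end of the path, and that minimum is a starting point of its own. Counted from it, the calculation yields a barrier that comes to 31.1 kcal/mol above the complex of the two partners, in electronic energy at ωB97M-V/def2-TZVP//B3LYP-D3(BJ)/def2-SVP in the gas phase. Counted from the complex of the two partners the barrier in electronic energy at B3LYP-D3(BJ)/def2-SVP in the gas phase is 4.5 kcal/mol higher than counted from the separated molecules. One caution: in a basis of this size each partner borrows the other's basis functions once the two are close, which lowers the complex and the transition state by a few kcal/mol against the separated molecules (basis-set superposition).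

Now the level of theory, with the geometries kept as they are. The barrier in electronic energy above the separated molecules in the gas phase, always with the saddle point and the minima on both sides as optimised at B3LYP-D3(BJ)/def2-SVP, comes to 22.5 kcal/mol at B3LYP-D3(BJ)/def2-SVP, 27.3 kcal/mol at M06-2X/def2-TZVP, 26.0 kcal/mol at ωB97X-D/def2-SVP and 27.8 kcal/mol at ωB97M-V/def2-TZVP. Each of the other levels can also be set against the one that supplied the geometries. With B3LYP-D3(BJ)/def2-SVP as the reference, M06-2X/def2-TZVP//B3LYP-D3(BJ)/def2-SVP gives a barrier, counted from the separated molecules, that is 4.8 kcal/mol higher, in electronic energy in the gas phase. In the same comparison, with B3LYP-D3(BJ)/def2-SVP as the reference, ωB97X-D/def2-SVP//B3LYP-D3(BJ)/def2-SVP gives a barrier, counted from the separated molecules, that is 3.5 kcal/mol higher, in electronic energy in the gas phase.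

Where the step leads is the last question. The path ends at a reaction energy of -22.1 kcal/mol between the minima at the two ends of the path, in electronic energy at ωB97M-V/def2-TZVP//B3LYP-D3(BJ)/def2-SVP in the gas phase. The same two ends show a reaction energy of -19.3 kcal/mol between the minima at the two ends of the path, in electronic energy at B3LYP-D3(BJ)/def2-SVP in the gas phase. The two sides show a reaction energy of -25.7 kcal/mol between the separate, relaxed molecules of the two sides, in electronic energy at ωB97M-V/def2-TZVP//B3LYP-D3(BJ)/def2-SVP in the gas phase. The blind forecast of -16.0 kcal/mol for the reaction energy in electronic energy between the separate, relaxed molecules of the two sides at ωB97M-V/def2-TZVP//B3LYP-D3(BJ)/def2-SVP in the gas phase turned out 9.7 kcal/mol too high.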